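Here is the reaction as drawn; read it with me: `C[C:9](/C=[C:2](/C)[O:5]N)=[C:3](C)C>>C[C:9]1([C:3](C)(C)[O:5]N)C=[C:2]1C`. What sits on the reacting atoms? C2 carries a methyl group and O5, and O5 in turn carries the amino group. C3 carries two methyl groups. C9 carries one methyl group and is tied to C2 through one carbon with a single hydrogen, and that carbon is double-bonded to C2.

Now compare the two sides. What has to change? C2-C9 forms and C3-O5 forms. C2-O5 breaks, and C9-C3 drops to a single bond. So O5 and its amino group now stand on C3, and C2, C9 and the carbon between them make a three-membered ring that holds a double bond. At the saddle point, the reacting atoms C2, C9, C3 and O5 form a ring of four atoms.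

The saddle point and the minima on both sides were optimised at B3LYP-D3(BJ)/def2-SVP, and every other level here is a single point on those geometries. What is the barrier at that level? What does it come to at B3LYP/def2-SVP, at M06-2X/def2-TZVP and at ωB97M-V/def2-TZVP? And the reaction energy? For everything that comes, barriers are counted from the minimum at the reactant end of the path; unless something else is named they are given in electronic energy, in the gas phase, at B3LYP-D3(BJ)/def2-SVP.

Start with the dispersion term, where the calculation finds that at B3LYP-D3(BJ)/def2-SVP, in electronic energy, the D3(BJ) dispersion term lowers the barrier, counted from the minimum at the reactant end of the path, by 1.3 kcal/mol. Next comes a change of functional and of basis set, and as computed, in electronic energy in the gas phase, the change from B3LYP-D3(BJ)/def2-SVP to M06-2X/def2-TZVP//B3LYP-D3(BJ)/def2-SVP raises the barrier, counted from the minimum at the reactant end of the path, by 8.3 kcal/mol. Now take another functional with that same basis set, and in electronic energy in the gas phase, the change from B3LYP-D3(BJ)/def2-SVP to ωB97M-V/def2-TZVP//B3LYP-D3(BJ)/def2-SVP raises the barrier, counted from the minimum at the reactant end of the path, by 5.5 kcal/mol.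

What about the barriers themselves, in that same order of levels? In the calculation, the barrier in electronic energy above the minimum at the reactant end of the path in the gas phase, always with the saddle point and the minima on both sides as optimised at B3LYP-D3(BJ)/def2-SVP, comes to 87.1 kcal/mol at B3LYP-D3(BJ)/def2-SVP, 88.4 kcal/mol at B3LYP/def2-SVP, 95.4 kcal/mol at M06-2X/def2-TZVP and 92.6 kcal/mol at ωB97M-V/def2-TZVP.

Last, the reaction energies. The calculation assigns the step a 34.7 kcal/mol reaction energy in electronic energy between the minima at the two ends of the path at B3LYP-D3(BJ)/def2-SVP in the gas phase and a 36.0 kcal/mol reaction energy in electronic energy between the minima at the two ends of the path at B3LYP/def2-SVP//B3LYP-D3(BJ)/def2-SVP in the gas phase. At the two remaining levels the step has a 29.0 kcal/mol reaction energy in electronic energy between the minima at the two ends of the path at M06-2X/def2-TZVP//B3LYP-D3(BJ)/def2-SVP in the gas phase and a 30.8 kcal/mol reaction energy in electronic energy between the minima at the two ends of the path at ωB97M-V/def2-TZVP//B3LYP-D3(BJ)/def2-SVP in the gas phase.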